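Student: How does this pair of molecules react, and how high is the climb?

Tutor: Start with the groups on the reacting atoms in `CC1(C)[CH:9]=[CH:5][CH:7]=[CH:1]1.c1ccc([CH:6]=[S:8])cc1>>CC1(C)[C@H:9]2[CH:5]=[CH:7][C@@H:1]1[S:8][C@H:6]2c1ccccc1`. C9 and C1 each sit next to the ring carbon that bears two methyl groups, and C6 bears a phenyl group and one hydrogen. Partner A is `CC1(C)[CH:9]=[CH:5][CH:7]=[CH:1]1`, which bears C1, C5, C7 and C9, and partner B is `[S:8]=[CH:6]c1ccccc1`, which bears C6 and S8. As drawn, from left to right, this step is a hetero-Diels-Alder reaction of a diene with a thiocarbonyl compound. Two bonds form: C9-C6 and C1-S8. In the same step, C6-S8, C9-C5 and C7-C1 each drop to a single bond, and C5-C7 rises to a double bond.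

Which new bond has come further at the saddle point, which partner gives electrons, and what does it cost to bend each partner into shape?

At the transition state the reacting atoms form a ring of six atoms, and the arrangement is exo. The optimised structure has 2.23 Å for C9-C6 and 2.52 Å for C1-S8 at the transition state. The new ring closes with C9-C6 at 1.58 Å at the product end of the path and C1-S8 at 1.89 Å. For the progress of each bond, note that bond orders are Wiberg bond orders in the IAO basis and charges are IAO charges, at B3LYP-D3(BJ)/def2-SVP. C9-C6 stands at 40% of its change in bond order at the transition state, and C1-S8 stands at 38% of its change in bond order. C9-C6 and C1-S8 are about equally far along at the transition state. The transition state is early, and along the path the bonds change in one stage.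

Which partner gives electrons? Partner A has given up 0.20 e of charge at the transition state, and partner B has taken up 0.20 e of charge at the transition state. Among the frontier orbitals, the gap from the HOMO of partner B to the LUMO of partner A at B3LYP-D3(BJ)/def2-SVP, 5.3 eV, is larger than the gap from the HOMO of partner A to the LUMO of partner B at B3LYP-D3(BJ)/def2-SVP, 3.3 eV.

For the energies, unless something else is named, an energy here is an electronic energy at ωB97M-V/def2-TZVP on geometries from B3LYP-D3(BJ)/def2-SVP in the gas phase and a barrier is counted from the separated molecules. In the calculation, the electronic distortion energy of partner A at B3LYP-D3(BJ)/def2-SVP in the gas phase, 18.2 kcal/mol, is larger than that of partner B, 8.5 kcal/mol. The calculation also finds an electronic interaction energy of -20.3 kcal/mol between the two distorted partners at the transition state at B3LYP-D3(BJ)/def2-SVP in the gas phase.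

How high is the climb? The step has a barrier that comes to 11.6 kcal/mol in electronic energy above the separated molecules at ωB97M-V/def2-TZVP//B3LYP-D3(BJ)/def2-SVP in the gas phase.

Where does the step end? It ends with a -26.3 kcal/mol reaction energy in electronic energy between the separate, relaxed molecules of the two sides at ωB97M-V/def2-TZVP//B3LYP-D3(BJ)/def2-SVP in the gas phase.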